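The forecaster thought at once of a dipole closing a ring onto an alkene. Read off the drawings alone, the case is this: partner A is `[CH2:4]=[N+:3](C)[N-:6]C(C)=O`, which bears N3, C4 and N6, and partner B is `[CH2:8]=[CH:1]OC`, which bears C1 and C8. In `CC(=O)[N-:6][N+:3](C)=[CH2:4]` the positive formal charge stands on N3 and the negative one on N6, which also carries the acetyl group; C4 is a methylene end. In `CO[CH:1]=[CH2:8]` the methoxy group stands on C1 and C8 is the terminal methylene carbon. The product `CO[C@@H:1]1[N:6](C(C)=O)[N:3](C)[CH2:4][CH2:8]1` holds a five-membered ring in which the two molecules are joined through two new bonds.

The forecaster reasoned that the cationic N3 would pull density away from C4 and leave that carbon electrophilic. It reasoned that the acetyl group would spread the negative charge of N6 and temper its nucleophilic character. The methoxy oxygen was expected to push density onto C8, and C1 was expected to be able to bear positive charge once C8 had begun to bond. The forecaster concluded that the contact of C8 with C4 would be the main interaction, so that the carbon-carbon distance at the saddle point should be the shorter of the two and the nitrogen-carbon distance the longer. The forecaster argued that an unsubstituted dipole carbon and a donor-bearing alkene should leave a small frontier gap and an easily crossed barrier. It thought that the acetyl group would stabilise the dipole and add to the climb, while the methoxy group should compensate. The bonds were expected to have reorganised only slightly at the saddle point.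

The geometry comes before the energies. The exo saddle point located for this step has a single imaginary frequency of 338i cm-1, and along the path the bonds change in one stage. For the carbon-carbon contact the optimised structure has a C4-C8 distance of 2.21 Å at the transition state. The forecast of 2.15 Å for C4-C8 was 0.06 Å too short, which counts as a hit. The other contact of the ring appears with an N6-C1 distance of 2.39 Å. On this second distance, the forecast of 2.55 Å for N6-C1 was 0.16 Å too long.

How far the bonding has come is a question for the electronic structure, and a convention is needed for it: the charges are IAO charges and the bond orders are of Wiberg's kind, in the IAO basis, at B3LYP-D3(BJ)/def2-SVP. By that measure C4-C8 stands at 36% of its change in bond order at the transition state, and N6-C1 stands at 21% of its change in bond order. The two other bonds that change appear as C4-N3 with a bond order of 1.41 and C8-C1 with a bond order of 1.51. Over the pair of new bonds, on average the two forming bonds stand at 29% of their change in bond order. As to where the saddle point lies on the path, the blind forecast that the transition state would be early holds: the saddle point is early.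

The height of the saddle point remains, and with it a second convention: unless something else is named, an energy here is an electronic energy at ωB97M-V/def2-TZVP on geometries from B3LYP-D3(BJ)/def2-SVP in the gas phase, and a barrier is counted from the separated molecules. The ring closure ends at a reaction energy of -51.6 kcal/mol in electronic energy between the separate, relaxed molecules of the two sides at ωB97M-V/def2-TZVP//B3LYP-D3(BJ)/def2-SVP in the gas phase. For the climb the calculation gives a barrier in electronic energy above the separated molecules at ωB97M-V/def2-TZVP//B3LYP-D3(BJ)/def2-SVP in the gas phase that comes to 11.7 kcal/mol. Against that value, the blind forecast of 12.5 kcal/mol for the barrier in electronic energy above the separated molecules at ωB97M-V/def2-TZVP//B3LYP-D3(BJ)/def2-SVP in the gas phase was 0.8 kcal/mol too high, which counts as a hit.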